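In the step `C[N:9]=[N+:1]=[N-:7].COC(C[C:5]#[CH:4])OC>>COC(C[c:5]1[n:7][n:1][n:9](C)[cH:4]1)OC`, two bonds have to be made, N9-C4 and N7-C5, and no atom is lost on the way to the product. N9 is the azide nitrogen that carries the methyl group in `C[N:9]=[N+:1]=[N-:7]`, and N7 is the terminal nitrogen at the other end of the chain N9, N1, N7. C4 is the alkyne carbon that carries hydrogen in `[CH:4]#[C:5]CC(OC)OC`, and C5 is the alkyne carbon that carries the carbon chain with its two methoxy groups. The new bonds close a five-membered ring of N9, N1, N7, C5 and C4, and C4-C5, drawn as a triple bond on the left, stands in that ring on the right.

The step drawn here, read from left to right, is a 1,3-dipolar cycloaddition of an azide to an alkyne.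

The saddle point of this step, where the reacting atoms form a ring of five atoms, and the minima on both sides were optimised at B3LYP-D3(BJ)/def2-SVP. Every other level in this discussion is a single point on those geometries.

How high is the barrier at the geometry's own level? What number does PBE0-D3(BJ)/def2-TZVP put on it, and what number does ωB97X-D/def2-TZVP? How far does each of those stand from the first? The reaction energy poses the same questions. These calculations supply no ranking of the three levels, and none is attempted here.

Throughout, unless something else is named, an energy here is an electronic energy at B3LYP-D3(BJ)/def2-SVP in the gas phase and a barrier is counted from the separated molecules. The optimised structures give a barrier that comes to 14.4 kcal/mol above the separated molecules, in electronic energy at B3LYP-D3(BJ)/def2-SVP in the gas phase. The first single point yields a barrier that comes to 17.2 kcal/mol above the separated molecules, in electronic energy at PBE0-D3(BJ)/def2-TZVP//B3LYP-D3(BJ)/def2-SVP in the gas phase. The second single point yields a barrier that comes to 22.0 kcal/mol above the separated molecules, in electronic energy at ωB97X-D/def2-TZVP//B3LYP-D3(BJ)/def2-SVP in the gas phase.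

Now the reaction energies, from `CN=[N+]=[N-]` and `C#CCC(OC)OC` to `COC(Cc1cn(C)nn1)OC`. The optimised minima give a reaction energy that comes to -77.1 kcal/mol between the separate, relaxed molecules of the two sides, in electronic energy at B3LYP-D3(BJ)/def2-SVP in the gas phase. The first single point yields a reaction energy that comes to -79.8 kcal/mol between the separate, relaxed molecules of the two sides, in electronic energy at PBE0-D3(BJ)/def2-TZVP//B3LYP-D3(BJ)/def2-SVP in the gas phase. The second single point yields a reaction energy that comes to -75.6 kcal/mol between the separate, relaxed molecules of the two sides, in electronic energy at ωB97X-D/def2-TZVP//B3LYP-D3(BJ)/def2-SVP in the gas phase.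

What remains is the gap between each single-point barrier and the barrier at the geometry's own level. Taking the first single point, from B3LYP-D3(BJ)/def2-SVP to PBE0-D3(BJ)/def2-TZVP//B3LYP-D3(BJ)/def2-SVP the barrier, counted from the separated molecules, rises by 2.8 kcal/mol; both barriers are in electronic energy in the gas phase. For the second single point, from B3LYP-D3(BJ)/def2-SVP to ωB97X-D/def2-TZVP//B3LYP-D3(BJ)/def2-SVP the barrier, counted from the separated molecules, rises by 7.6 kcal/mol; both barriers are in electronic energy in the gas phase.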